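`O=[N+]([O-])c1ccc([C:6]#[N+:7][CH2-:5])cc1.CS[C:4]#[CH:3]`

Five atoms make up the ring in which the bonds change: C5, N7 and C6 from one molecule, C3 and C4 from the other. Here is the step as drawn: `O=[N+]([O-])c1ccc([C:6]#[N+:7][CH2-:5])cc1.CS[C:4]#[CH:3]>>CS[C:4]1=[CH:3][CH2:5][N:7]=[C:6]1c1ccc([N+](=O)[O-])cc1`.

Take the left-hand molecule. C6 carries a benzene ring with a nitro group at the opposite ring position, and C6 is joined by a triple bond to N7, which has a formal plus charge. N7 also holds C5, a methylene end with a formal minus charge. The right-hand molecule is small: a terminal alkyne in which C3 holds the hydrogen and C4 holds the methylthio group, with the sulfur between C4 and a methyl group.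

Now the right-hand side of the drawing. The product holds a five-membered ring of four carbons and one nitrogen. Two bonds form, C6-C4 and C5-C3. C6-N7 is drawn triple on the left and double on the right, and C4-C3 is drawn the same way. The aryl group stays on C6 and the methylthio group stays on C4, which makes them neighbours on the new ring. C5 ends up as a methylene carbon between N7 and C3.

The step drawn here, read from left to right, is a 1,3-dipolar cycloaddition of a nitrile ylide to an alkyne.

Three things are open for a chemist looking at this drawing: where the transition state lies, how high it stands, and how far the bond changes have come there.

What follows is electronic energy at B3LYP-D3(BJ)/def2-SVP in the gas phase, with each barrier counted from the complex of the two partners, wherever nothing else is named. In the same way, bond orders are Wiberg bond orders in the IAO basis.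

Begin with the two gaps to be closed, C6-C4 and C5-C3. 3% into the stretch of the path in which the bonds change, the electronic energy at B3LYP-D3(BJ)/def2-SVP in the gas phase stands at 4.3 kcal/mol above the complex of the two partners; C6-C4 is 2.70 Å long (bond order 0.06), C5-C3 is 2.76 Å long (0.07).

Where does the transition state lie on this stretch? The transition state lies at 26% of the stretch of the path in which the bonds change.

How high does it stand? The calculation gives a barrier of 6.9 kcal/mol at B3LYP-D3(BJ)/def2-SVP in the gas phase, in electronic energy, above the complex of the two partners. Beside it stands a barrier of 7.3 kcal/mol at ωB97M-V/def2-TZVP//B3LYP-D3(BJ)/def2-SVP in the gas phase, in electronic energy, above the complex of the two partners.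

How far have the bond changes come at that point? Judged by how far the bond changes have come at the transition state, 18% on average (under 40% early, over 60% late), the transition state is early; the per cent of the stretch says where it lies on the way, which is another measure.

Beyond the transition state, look again at the same two gaps, C6-C4 and C5-C3. 74% into the stretch of the path in which the bonds change, the electronic energy at B3LYP-D3(BJ)/def2-SVP in the gas phase stands at 36.7 kcal/mol below the complex of the two partners; C6-C4 is 2.01 Å long (bond order 0.74), C5-C3 is 1.71 Å long (0.90). The point at 74% of that stretch is not the path's end: its energy stands 52.6 kcal/mol above the minimum at the product end of the path. The step as a whole comes with a reaction energy of -89.3 kcal/mol at B3LYP-D3(BJ)/def2-SVP in the gas phase, in electronic energy, between the minima at the two ends of the path.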